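I start with what is drawn. The reactant is `CC[CH:2](O)[C-:1]=[NH2+:7]`. C2 carries an ethyl group, a hydroxyl group, the hydrogen H2 and a bond to C1. C1 has a formal negative charge and is drawn with a double bond to N7. N7 holds two hydrogens and a formal positive charge. C1 itself bears no hydrogen.

Now the product, `CC/[C:2](O)=[CH:1]/[NH2:7]`. The former H2 sits on C1. C2 keeps its ethyl and hydroxyl groups. The formal charges are gone, and N7 is a plain amino group.

So I list the bonds. C2-H2 breaks. C1-H2 forms. C2-C1 rises to a double bond. N7-C1 drops to a single bond. One hydrogen moves from a carbon to its neighbour carbon. C1, C2 and H2 make a three-membered ring while the hydrogen is in transit, and the bond to N7 lies outside that ring.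

My questions. Where does H2 stand at the start of the stretch in which the bonds change, and where near its end? Where on that stretch does the transition state lie? How high is the barrier? Is there one stage or are there several?

I need conventions. For all that comes next, the level is B3LYP-D3(BJ)/def2-SVP in the gas phase and the energies are given in electronic energy, unless something else is named; a barrier is counted from the minimum at the reactant end of the path. Also, the bond orders are of Wiberg's kind, in the IAO basis and the charges are IAO charges.

I go to the reactant end and look at H2 and its two carbons. In the calculation, 2% into the stretch of the path in which the bonds change, the electronic energy at B3LYP-D3(BJ)/def2-SVP in the gas phase stands at 7.6 kcal/mol above the minimum at the reactant end of the path; C1-H2 is 1.85 Å long (bond order 0.06), C2-H2 is 1.13 Å long (0.85).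

Next I want the place where each of the two bonds to H2 passes the middle of its change. The computed path answers for the breaking bond: C2-H2 reaches half of its change at 51% of the stretch of the path in which the bonds change. For the forming bond, C1-H2 reaches half of its change at 55% of that stretch.

Where is the top? On the same scale, the transition state lies at 54% of that stretch. And judged by how far the bond changes have come, the transition state is central.

How high is it? The saddle point stands for a 23.7 kcal/mol barrier in electronic energy above the minimum at the reactant end of the path at B3LYP-D3(BJ)/def2-SVP in the gas phase. A single-point energy on the same geometry yields a 24.6 kcal/mol barrier in electronic energy above the minimum at the reactant end of the path at ωB97M-V/def2-TZVP//B3LYP-D3(BJ)/def2-SVP in the gas phase.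

Does the hydrogen stop anywhere on the way? As for the form of the profile, the path has a single stage.

Now the far side. I look again at H2, this time for its distance to C1 and to the carbon it left. Close to the product end, 91% into the stretch of the path in which the bonds change, the electronic energy at B3LYP-D3(BJ)/def2-SVP in the gas phase stands at 4.5 kcal/mol above the minimum at the reactant end of the path; C1-H2 is 1.14 Å long (bond order 0.85), C2-H2 is 1.75 Å long (0.07).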